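The bonds to be made and broken are all carbon-carbon bonds of one ring, in the step `C[c:3]1[c:6](N)[c:1](C)[nH][c:7]1O>>C[C:3]1=[C:6](N)[C@@:1]2(C)N[C@@:7]12O`. Steps of two public data sets, computed anew, with the same pattern of forming, breaking and order-changing bonds between the same elements make up its class.

The reactant is a neutral pyrrole with a substituent on every ring carbon. Going round the five-membered ring from the ring nitrogen, which carries its hydrogen, C7 bears a hydroxyl group, C3 a methyl group, C6 an amino group and C1 a second methyl group. C1 and C7 are the two carbons attached to the ring nitrogen, and in the reactant they are joined only through that nitrogen on one side and through C3 and C6 on the other. In the drawn ring, C7-C3 and C6-C1 are the two carbon-carbon double bonds, and C6-C3 is the single bond between them.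

One bond forms: C7-C1 closes across the ring. No bond breaks. C7-C3 drops to a single bond, C6-C1 drops to a single bond, and C6-C3 rises to a double bond. Nothing leaves and nothing is added: the product is a neutral isomer of the reactant, and the ring nitrogen keeps its hydrogen.

What is new in the product is a bicyclic skeleton. A three-membered ring of C1, C7 and the nitrogen shares the C7-C1 bond with a four-membered ring of C1, C6, C3 and C7, and the double bond between C6 and C3 lies in that four-membered ring. C1 now bears its methyl group, the nitrogen, C6 and C7, all by single bonds; C7 bears its hydroxyl group, the nitrogen, C3 and C1. Both are drawn as stereocentres of defined configuration.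

Barriers from the minimum at the reactant end of the path, in electronic energy, in the gas phase, on geometries optimised at B3LYP-D3(BJ)/def2-SVP. This step's barrier is 84.1 kcal/mol at M06-2X/def2-TZVP and 82.6 kcal/mol at ωB97M-V/def2-TZVP: it moves by -1.5 kcal/mol. Its class, 60 steps computed alike, has a median of -1.2 kcal/mol for that change, with eight of ten from -1.9 kcal/mol to -0.7 kcal/mol: this step lies inside that span. A next step of this class computed alike: its barrier at M06-2X/def2-TZVP plus the class's median, give or take 0.7 kcal/mol, is what to expect at ωB97M-V/def2-TZVP: it held in eight of ten or more of these steps. For this step too the sum came within the allowance: 82.9 kcal/mol, 0.3 kcal/mol from its barrier at ωB97M-V/def2-TZVP; taken as it is, the barrier at M06-2X/def2-TZVP misses that at ωB97M-V/def2-TZVP by 1.5 kcal/mol; this step is itself among the 60 steps counted.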